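Let us start with what is drawn on the board, `CCO[C@@H:9]([CH:7]=[CH2:2])[O:3][C:6](OC)=[CH2:1]`. C9 carries an ethoxy group, the vinyl group made of C7 and C2, and the oxygen O3. O3 leads on to C6, which also bears a methoxy group and is doubly bonded to the methylene end C1. Counting round from C1 through C6, O3, C9 and C7 to C2 gives six atoms, so the two methylene ends can meet. C1-C2 forms and O3-C9 breaks. C6-O3 rises to a double bond, C9-C7 rises to a double bond, C1-C6 drops to a single bond and C7-C2 drops to a single bond. What comes out is `CCO/C=C/CCC(=O)OC`, and at the saddle point the six reacting atoms make a chair.

How high is the climb? The forecaster reasoned that the two oxygens on C6 make C1 nucleophilic toward C2. It reasoned that the ethoxy group on C9 should steady positive character there as O3-C9 stretches. The barrier was therefore expected to lie below that of an unsubstituted parent. For the reaction energy the forecaster argued that making an ester carbonyl out of the starting unit should be a strong gain, with the new enol ether expected to add to it.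

Before any energy we fix our convention: what follows is electronic energy at ωB97M-V/def2-TZVP on geometries from B3LYP-D3(BJ)/def2-SVP in the gas phase wherever nothing else is named, with each barrier counted from the reactant at its lowest located minimum. For this saddle point the calculation finds a 21.2 kcal/mol barrier in electronic energy above the reactant at its lowest located minimum at ωB97M-V/def2-TZVP//B3LYP-D3(BJ)/def2-SVP in the gas phase. On the height of the climb, the blind forecast of 25.0 kcal/mol for the barrier in electronic energy above the reactant at its lowest located minimum at ωB97M-V/def2-TZVP//B3LYP-D3(BJ)/def2-SVP in the gas phase lies 3.8 kcal/mol over the calculated value. Between the two sides we have a -35.7 kcal/mol reaction energy in electronic energy between the separate, relaxed molecules of the two sides at ωB97M-V/def2-TZVP//B3LYP-D3(BJ)/def2-SVP in the gas phase. The blind forecast of -25.0 kcal/mol for the reaction energy in electronic energy between the separate, relaxed molecules of the two sides at ωB97M-V/def2-TZVP//B3LYP-D3(BJ)/def2-SVP in the gas phase lies 10.7 kcal/mol over the calculated value.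

Now we walk through the kinds of energy. With the vibrations at their lowest level counted in, going from electronic energy to electronic energy with zero-point energy at B3LYP-D3(BJ)/def2-SVP in the gas phase lowers the barrier, counted from the reactant at its lowest located minimum, by 1.1 kcal/mol. One rung on, going from electronic energy to enthalpy at B3LYP-D3(BJ)/def2-SVP in the gas phase lowers the barrier, counted from the reactant at its lowest located minimum, by 1.4 kcal/mol. Then the free energy comes out as a 21.0 kcal/mol barrier in free energy (harmonic, 1 atm) above the reactant at its lowest located minimum at ωB97M-V/def2-TZVP//B3LYP-D3(BJ)/def2-SVP in the gas phase. Treating the low modes after Grimme leaves us with a 20.6 kcal/mol barrier in free energy (low modes after Grimme, 1 atm) above the reactant at its lowest located minimum at ωB97M-V/def2-TZVP//B3LYP-D3(BJ)/def2-SVP in the gas phase. The standard state of a free energy for dissolved species is a concentration of one mole per litre for each of them, where the gas convention takes a pressure of one atmosphere. Written for that state, the same saddle point has a 21.0 kcal/mol barrier in free energy (harmonic, 1 M) above the reactant at its lowest located minimum at ωB97M-V/def2-TZVP//B3LYP-D3(BJ)/def2-SVP in the gas phase.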